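The question is how far apart the barriers of this step lie in two kinds of calculation on one set of geometries, whether the step goes with its class, and what to allow for on a next step of that class. As drawn, `C[C:8](C)([OH:4])/[C:5](N)=[CH:3]/N>>C[C:8](C)=[C:5](N)[CH:3](N)[OH:4]` carries a hydroxyl group and two methyl groups on C8, and an amino group on each of C5 and C3. A class here gathers steps in which the same bonds change; in this step a carbon-oxygen bond forms, a carbon-oxygen bond breaks, a carbon-carbon single bond becomes a double bond and a carbon-carbon double bond becomes a single bond; its fellow members are steps that start from one molecule, from two public data sets, recomputed here. The sorting looks at the changing bonds and at which of them share an atom, at nothing beyond in the molecule; the members hold up to 10 non-hydrogen atoms. The reactant is one open-chain molecule, a tertiary alcohol with its oxygen O4 on C8. C8 is joined by a single bond to C5, and C5 by a double bond to C3, which also holds one hydrogen. The reacting carbons C8, C5 and C3 make a chain of three, with O4 on one end of it. C8-O4 breaks and C3-O4 forms in the same step. C5-C3 drops to a single bond and C8-C5 rises to a double bond. At the saddle point the reacting atoms C3, C5, C8 and O4 form a ring of four atoms. The product has a new hydroxyl group on C3, which now bears that oxygen, an amino group and one hydrogen. Its new double bond joins C5, bearing an amino group, to C8, which now bears two methyl groups. Barriers from the minimum at the reactant end of the path, in electronic energy, in the gas phase, on geometries optimised at B3LYP-D3(BJ)/def2-SVP. This step's barrier is 58.2 kcal/mol at M06-2X/def2-TZVP and 54.6 kcal/mol at ωB97M-V/def2-TZVP: it moves by -3.6 kcal/mol. That move has a median of -3.6 kcal/mol in its class (302 steps computed alike) and runs from -4.7 kcal/mol to -2.9 kcal/mol in eight of ten: this step lies inside that span. The rule to carry over to a next step of this class computed alike: barrier at M06-2X/def2-TZVP plus the class's median gives the barrier at ωB97M-V/def2-TZVP, within 1.1 kcal/mol for eight of ten or more of the steps counted. With nothing added this step's barriers at M06-2X/def2-TZVP and at ωB97M-V/def2-TZVP lie 3.6 kcal/mol apart; once the median is added the distance is 0.0 kcal/mol (the sum: 54.6 kcal/mol): within the allowance. This step belongs to the 302 steps counted.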